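I start with the bonds. The diene is `FC(F)(F)/[CH:5]=[CH:3]/[CH:7]=[CH2:6]` and its partner is `O=[N+]([O-])[CH:1]=[CH2:2]`. Two new carbon-carbon bonds have to close a ring of six atoms. The diene offers its ends, C5 and C6. The alkene offers C1 and C2. C5 bears the trifluoromethyl group. C1 bears the nitro group.

There are two ways to pair the ends. In the ortho pairing C6-C2 forms and C5-C1 forms, and the two substituents end up on neighbouring ring carbons. In the meta pairing C6-C1 forms and C5-C2 forms, and one methylene carbon, C2, separates the two substituted carbons. In both pairings C7-C3 rises to a double bond. C6-C7 drops to a single bond. C3-C5 drops to a single bond. C1-C2 drops to a single bond.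

Each pairing comes in an exo and an endo form. That gives four paths. Exo ortho leads to `O=[N+]([O-])[C@@H]1CCC=C[C@H]1C(F)(F)F`. Exo meta leads to `O=[N+]([O-])[C@@H]1CC=C[C@@H](C(F)(F)F)C1`. Endo ortho leads to `O=[N+]([O-])[C@@H]1CCC=C[C@@H]1C(F)(F)F`. Endo meta leads to `O=[N+]([O-])[C@H]1CC=C[C@@H](C(F)(F)F)C1`.

My questions are these. How far have the new bonds come at each saddle point? How evenly do the six bonds change? How high is each barrier? Does the reaction energy go along with it?

I need a convention before I speak of bond change: bond orders are Wiberg bond orders in the IAO basis and charges are IAO charges, at B3LYP-D3(BJ)/def2-SVP. As for the position along the path, the transition state is early in all four paths. I take exo ortho now: on average the two forming bonds stand at 34% of their change in bond order at the transition state of the exo ortho path. This saddle point has a synchronicity of 0.76 at the transition state of the exo ortho path. Next exo meta: on average the two forming bonds stand at 33% of their change in bond order at the transition state of the exo meta path. Here I find a synchronicity of 0.81 at the transition state of the exo meta path. Then endo ortho: on average the two forming bonds stand at 33% of their change in bond order at the transition state of the endo ortho path. Its saddle point has a synchronicity of 0.76 at the transition state of the endo ortho path. Then endo meta: on average the two forming bonds stand at 33% of their change in bond order at the transition state of the endo meta path. It shows a synchronicity of 0.82 at the transition state of the endo meta path.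

A look at the charges on the alkene carbons. Exo ortho carries -0.25 e on C2 at the transition state of the exo ortho path and -0.11 e on C1. Endo meta carries -0.25 e on C2 at the transition state of the endo meta path and -0.11 e on C1.

Now energies. One convention for them: unless something else is named, an energy here is an electronic energy at ωB97M-V/def2-TZVP on geometries from B3LYP-D3(BJ)/def2-SVP in the gas phase, and a barrier is counted from the separated molecules. Exo ortho has a barrier of 18.1 kcal/mol in electronic energy above the separated molecules at ωB97M-V/def2-TZVP//B3LYP-D3(BJ)/def2-SVP in the gas phase on the exo ortho path. Exo meta comes to a barrier of 16.4 kcal/mol in electronic energy above the separated molecules at ωB97M-V/def2-TZVP//B3LYP-D3(BJ)/def2-SVP in the gas phase on the exo meta path. Endo ortho has a barrier of 16.8 kcal/mol in electronic energy above the separated molecules at ωB97M-V/def2-TZVP//B3LYP-D3(BJ)/def2-SVP in the gas phase on the endo ortho path. Endo meta shows a barrier of 15.7 kcal/mol in electronic energy above the separated molecules at ωB97M-V/def2-TZVP//B3LYP-D3(BJ)/def2-SVP in the gas phase on the endo meta path.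

I set them side by side. The four span a range of 2.4 kcal/mol between the lowest and the highest value of the barrier in electronic energy above the separated molecules at ωB97M-V/def2-TZVP//B3LYP-D3(BJ)/def2-SVP in the gas phase in the series. For the two meta paths, the barrier in electronic energy above the separated molecules at ωB97M-V/def2-TZVP//B3LYP-D3(BJ)/def2-SVP in the gas phase of the endo meta path and that of the exo meta path lie 0.7 kcal/mol apart, which counts as about the same. On the verdict, the endo meta path and the exo meta path lie too close to name a winner. Within the endo pair, the barrier in electronic energy above the separated molecules at ωB97M-V/def2-TZVP//B3LYP-D3(BJ)/def2-SVP in the gas phase on the endo ortho path, 16.8 kcal/mol, is higher than that on the endo meta path, 15.7 kcal/mol. Across the middle, the barrier in electronic energy above the separated molecules at ωB97M-V/def2-TZVP//B3LYP-D3(BJ)/def2-SVP in the gas phase on the exo meta path, 16.4 kcal/mol, and that on the endo ortho path, 16.8 kcal/mol, are about the same. At the top, the highest barrier in electronic energy above the separated molecules at ωB97M-V/def2-TZVP//B3LYP-D3(BJ)/def2-SVP in the gas phase in the series is 18.1 kcal/mol, on the exo ortho path.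

The products remain. The computed values line up as follows, in rising order of the reaction energy in electronic energy between the separate, relaxed molecules of the two sides at ωB97M-V/def2-TZVP//B3LYP-D3(BJ)/def2-SVP in the gas phase: the exo meta path, -52.0 kcal/mol, and the endo meta path, -51.6 kcal/mol, about the same; the exo ortho path, -50.2 kcal/mol; the endo ortho path, -47.8 kcal/mol. Does the reaction energy go along with the barrier here? Among the four paths, in three of the four pairs that differ in both, the lower barrier in electronic energy above the separated molecules at ωB97M-V/def2-TZVP//B3LYP-D3(BJ)/def2-SVP in the gas phase goes with the lower reaction energy between the separate, relaxed molecules of the two sides, in the other one with the higher.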